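Question: how high is the barrier for closing `C[c:7]1[cH:2][cH:8]n(C)[n:6]1` to the bicyclic `CC1=C[C@H]2N(C)N12`, and how does that number move when the level of theory changes?

The forming bond closes a ring of three atoms at the saddle point (N6, C8 and the methylated nitrogen, which is a spectator), and C8, C2, C7 and N6 carry all of the change. The labelled reaction is `Cn1[n:6][c:7](C)[cH:2][cH:8]1>>CN1[N:6]2[C:7](C)=[CH:2][C@@H:8]12`. In the reactant, N6 and C8 are both members of the five-membered ring, and each is bonded to the nitrogen that bears the methyl group, while no bond links them to each other. In the product, that gap is closed: C8-N6 forms. The methylated nitrogen, N6 and C8 then make up a small ring in the product, joined along the new bond to a second ring built from N6, C7, C2 and C8. The remaining bonds of the old five-membered ring rearrange in the same step. C8-C2 drops to a single bond. C2-C7 rises to a double bond. C7-N6 drops to a single bond. C7 keeps its methyl group throughout, and C8 becomes a stereocentre carrying one hydrogen.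

The saddle point and the minima on both sides were optimised at B3LYP-D3(BJ)/def2-SVP in the gas phase; each of the other levels is a single point on those geometries. Three things are open. How high is the climb at the geometry's own level? What is the energy difference between the two ends of the path? And by how much does each of the other two levels move the barrier?

As a convention, energies are given in electronic energy at B3LYP-D3(BJ)/def2-SVP in the gas phase, unless something else is named, and a barrier is counted from the minimum at the reactant end of the path. For the climb, the calculation gives a 117.2 kcal/mol barrier in electronic energy above the minimum at the reactant end of the path at B3LYP-D3(BJ)/def2-SVP in the gas phase. Between the two minima it gives a reaction energy of 90.3 kcal/mol in electronic energy between the minima at the two ends of the path at B3LYP-D3(BJ)/def2-SVP in the gas phase.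

Now the first of the other two functionals. Here the calculation gives a 113.8 kcal/mol barrier in electronic energy above the minimum at the reactant end of the path at M06-2X/def2-TZVP//B3LYP-D3(BJ)/def2-SVP in the gas phase, and beside it a reaction energy of 84.0 kcal/mol in electronic energy between the minima at the two ends of the path at M06-2X/def2-TZVP//B3LYP-D3(BJ)/def2-SVP in the gas phase. Against the geometry's own level, going from B3LYP-D3(BJ)/def2-SVP to M06-2X/def2-TZVP//B3LYP-D3(BJ)/def2-SVP, in electronic energy in the gas phase, lowers the barrier, counted from the minimum at the reactant end of the path, by 3.4 kcal/mol.

Then the second functional, with the same basis set as the one just treated. The calculation gives a 112.2 kcal/mol barrier in electronic energy above the minimum at the reactant end of the path at ωB97M-V/def2-TZVP//B3LYP-D3(BJ)/def2-SVP in the gas phase, and beside it a reaction energy of 84.4 kcal/mol in electronic energy between the minima at the two ends of the path at ωB97M-V/def2-TZVP//B3LYP-D3(BJ)/def2-SVP in the gas phase. Against the geometry's own level, going from B3LYP-D3(BJ)/def2-SVP to ωB97M-V/def2-TZVP//B3LYP-D3(BJ)/def2-SVP, in electronic energy in the gas phase, lowers the barrier, counted from the minimum at the reactant end of the path, by 5.0 kcal/mol.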